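What could the forecaster see? Only the drawn structures, the bonds that change, and the question. No length, no energy, no bond order. I put myself in the same seat before I look at anything computed.

The reactant is `[H]/N=[C:7](\N)[NH:8]/[N:5]=[C:9](/C)[NH2:4]`. The products are `[H]/[N:4]=[C:9](C)/[N:5]=[N:8]\[H]` and `[H]/N=[CH:7]\N`. I read off the changes. N4-H4 breaks. C7-H4 forms. N8-C7 breaks. That cuts the molecule in two pieces. H4 sits on N4 in the reactant and on C7 in the product. In between lie C9, N5 and N8. I count the reacting atoms: H4, N4, C9, N5, N8, C7. At the saddle point they form a ring of six atoms. C9-N4 rises to a double bond. C9-N5 drops to a single bond. N8-N5 rises to a double bond.

Now the forecast. The forecaster reasoned that C7 would be a poor place for H4 to land. It thought that H4 would leave nitrogen with protic character and that the carbon would be electrophilic, a mismatch of polarity. The forecaster pictured a saddle point at which the carbon fragment should hang only weakly on N8 and should resemble a diaminocarbene able to pick up the proton. The bond from N8 to C7 was therefore expected to be greatly stretched there. H4 was expected to be partly transferred and to sit at a stretched distance from N4. For the barrier the forecaster argued that a compact ring, lost conjugation and products expected to lie above the reactant should make the climb a high one. The forecaster judged that the transition state would be late, since the heavy-atom bond should be mostly broken there and the products should lie above the reactant.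

The energies are electronic energies at B3LYP-D3/TZVP in the gas phase, each side as the set optimised it, each molecule on its own: the energies and the saddle point come from the RGD1 data set, which assigned the saddle point to this reaction with a trained classifier and reports no path followed from it at a DFT level. Ours are the bond orders (Wiberg, IAO basis) and the IAO charges, at B3LYP-D3(BJ)/def2-SVP on the set's geometries.

I take the heavy-atom bond as my opening question. The optimised saddle point has N8-C7 measuring 2.27 Å at the transition state. On that distance: the forecast of 2.20 Å for N8-C7 was 0.07 Å too short, which counts as a hit.

Next the hydrogen. Where does H4 sit between its two partners? On the nitrogen side, the geometry shows N4-H4 measuring 1.25 Å. The forecast of 1.30 Å for N4-H4 was 0.05 Å too long, which counts as a hit. On the carbon side I find C7-H4 measuring 1.43 Å.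

Lengths are one view. Bond orders are another. I set the two breaking bonds side by side: the bond order of N8-C7 at the transition state, 0.27, is smaller than that of N4-H4, 0.50. The new bond to carbon carries a bond order of 0.38 for C7-H4 at the transition state. The three bonds of the backbone come with a bond order of 1.48 for C9-N4, a bond order of 1.32 for C9-N5 and a bond order of 1.56 for N8-N5.

Now the energies. The computed climb is a 78.0 kcal/mol barrier above the reactant. As for that height, the blind forecast of 80.0 kcal/mol for the barrier was 2.0 kcal/mol too high, which counts as a hit. The two sides differ by a reaction energy that comes to 45.3 kcal/mol. For the back reaction, the same saddle point means a reverse barrier of 32.8 kcal/mol above the separate products.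

One question is left. How far has each bond come at the saddle point? I go bond by bond: N8-C7 stands at 77% of its change in bond order at the transition state. For the two bonds to hydrogen: C7-H4 stands at 42% of its change in bond order, and N4-H4 stands at 38% of its change in bond order. N8-C7 is further along than C7-H4 at the transition state, and at the transition state, N8-C7 is further along than N4-H4. I take the mean as well: on average the three forming and breaking bonds stand at 52% of their change in bond order at the transition state. Concerning the look of the saddle point, the blind forecast that the transition state would be late does not hold: this is a central transition state.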